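Question: what does the step `C[S@@:3](=[O:6])[CH2:4][CH2:8]c1ccccc1F>>C[S:3][OH:6].Fc1ccccc1[CH:8]=[CH2:4]` do to its bonds, and where does it stand within its class?

As drawn, from left to right, this step is a sulfoxide syn elimination.

H8-C8 and C4-S3 break, and H8-O6 forms. H8 passes from C8 to O6. The one molecule on the left is a methyl sulfoxide: S3 carries a methyl group, the doubly bonded O6 and C4, and it is drawn with a defined configuration. C4 is a methylene carbon joined to S3 and C8. C8 is a second methylene carbon, bearing H8, one further hydrogen and a benzene ring with a fluorine on the ring carbon next to the point of attachment. Two molecules stand on the right. One is methanesulfenic acid: S3 is bonded to the methyl carbon and O6, the sulfur-oxygen bond is drawn single, O6 bears the former H8, and S3 has no drawn configuration. The other is ortho-fluorostyrene, in which C8-C4 rises to a double bond. C4 is now a terminal methylene carbon, and C8 bears one hydrogen and the ring.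

The geometries come from B3LYP-D3(BJ)/def2-SVP and stay the same at both levels; reaction energies are differences between the separate, relaxed molecules of the two sides; the comparison is of electronic energies in the gas phase. This step's reaction energy is 12.0 kcal/mol at B3LYP-D3(BJ)/def2-SVP and 19.1 kcal/mol at ωB97M-V/def2-TZVP; the shift is +7.1 kcal/mol. For this class (87 counted steps), the shift has its median at +6.2 kcal/mol; +4.6 kcal/mol to +7.3 kcal/mol holds eight of ten; among those counted, this step lies inside that span. Given a further step of the class, add 6.2 kcal/mol to its reaction energy at B3LYP-D3(BJ)/def2-SVP to estimate the one at ωB97M-V/def2-TZVP, usually to within 1.6 kcal/mol (how far the span above reaches from its median); the margin tells how well the one level can stand in for the other in this class, not how accurate either is. Applied to this step, the rule turns 12.0 kcal/mol into 18.2 kcal/mol (plus 6.2 kcal/mol), against 19.1 kcal/mol at ωB97M-V/def2-TZVP, 0.9 kcal/mol away, inside the margin.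

How often such an estimate holds was counted on some computed cases of the class; for further cases it may hold less often.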